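In `C/[C:6](=[CH:1]/[C:4](c1ccc([N+](=O)[O-])cc1)=[O:5])[O:7][CH:9]=O`, C6 carries a methyl group and the oxygen O7, and O7 is bonded to C9, the carbon of a formyl group, which bears one hydrogen and a doubly bonded oxygen without a label. C6 is joined by a double bond to C1, a carbon with one hydrogen. C1 is bonded to C4, the carbon of a ketone whose oxygen is O5. C4 also carries a benzene ring, and that ring bears a nitro group para to C4. The reactant is therefore the formate ester of an enol at one end of its chain and a ketone at the other. The atoms O5, C4, C1, C6 and O7 form a row, with an oxygen at each end and C9 attached to the O7 end.

In the reaction, the formyl group passes from O7 to O5: the O5-C9 bond forms and the O7-C9 bond breaks in the same step. The four bonds of the row change with it. C4-C1 rises to a double bond, C6-O7 rises to a double bond, O5-C4 drops to a single bond, and C1-C6 drops to a single bond. In labelled form the reaction is `C/[C:6](=[CH:1]/[C:4](c1ccc([N+](=O)[O-])cc1)=[O:5])[O:7][CH:9]=O>>C[C:6](/[CH:1]=[C:4](/c1ccc([N+](=O)[O-])cc1)[O:5][CH:9]=O)=[O:7]`.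

The product is `C[C:6](=[O:7])/[CH:1]=[C:4](\[O:5][CH:9]=O)c1ccc([N+](=O)[O-])cc1`. In it, C6 is the carbon of a ketone, with O7 as its oxygen and the methyl group still in place, so an acetyl group now stands on C1. C4 keeps the benzene ring with its nitro group and now carries O5, which bears the formyl group. The ketone and the formate ester have exchanged ends of the chain, and the methyl group, the benzene ring and the nitro group keep their bonds.

For this reaction's class there is a card, counted over 35 reactions that we computed ourselves; as drawn, each is a 1,5-shift of an acyl group between the two oxygens of an enol ester of a 1,3-dicarbonyl compound, and each has a path that joins its two ends; all of them start from an enol formate, acetate or other ester formed at the acetyl group of a 1,3-diketone, or an enol acetate formed at the formyl group of a 3-oxoaldehyde, and have 14 to 23 non-hydrogen atoms in all; the same holds of this reaction, which is not one of them. A barrier counts from the minimum at the reactant end of the path; all energies are electronic, at ωB97M-V/def2-TZVP//B3LYP-D3(BJ)/def2-SVP in the gas phase. On the card the middle eight tenths of the barriers run from 12.4 kcal/mol to 16.6 kcal/mol, around a median of 14.5 kcal/mol: that median is the estimate for this reaction. Tried on its own members, each left out in turn, the median of the others misses the calculated barrier by 1.1 kcal/mol on the mean; 77% of these estimates lie within two kcal/mol. This reaction's calculated barrier is 11.9 kcal/mol. This barrier lies under the lower end of the span in which eight of ten of the card's barriers lie. At 2.6 kcal/mol too high, the estimate's miss is larger than the card's mean error of 1.1 kcal/mol. At the saddle point, O5-C9: between 1.67 Å and 1.78 Å in eight of ten of the card's reactions, 1.75 Å in their median, which is the estimate, 1.68 Å in the calculation, 0.07 Å apart; O7-C9: between 1.68 Å and 1.80 Å in eight of ten of the card's reactions, 1.76 Å in their median, which is the estimate, 1.69 Å in the calculation, 0.07 Å apart. As judged by how far its bonds have changed, the saddle point is central.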